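`[N-:6]=[N+:9]=[O:5].COC(=O)CC[C:4]#[CH:2]`

On the alkyne side, the two reacting carbons differ as drawn: C2 carries one hydrogen, while C4 carries a chain of two methylene groups that ends in a methyl ester group. The carbonyl carbon of that ester lies three bonds from C4. The reaction as drawn is `[N-:6]=[N+:9]=[O:5].COC(=O)CC[C:4]#[CH:2]>>COC(=O)CC[c:4]1[o:5][n:9][n:6][cH:2]1`. The step drawn here, read from left to right, is a 1,3-dipolar cycloaddition of nitrous oxide to an alkyne. Nitrous oxide, `[N-:6]=[N+:9]=[O:5]`, is a chain of three atoms, O5, N9 and N6, with N9 in the middle. N9 bears a formal positive charge and N6 a formal negative charge, and each of the two bonds along the chain is drawn double. The alkyne, `[CH:2]#[C:4]CCC(=O)OC`, holds its triple bond between C2 and C4. The product, `COC(=O)CC[c:4]1[cH:2][n:6][n:9][o:5]1`, is a single molecule: a ring of five atoms in the sequence C4, O5, N9, N6, C2, with no formal charge on any atom. Two bonds are new on the product side. O5-C4 forms between the oxygen end of the chain and the carbon bearing the side chain. N6-C2 forms between the nitrogen end and the carbon bearing the hydrogen. No drawn bond is gone outright. In a drawing of the ring with localised bonds, O5-N9 drops to a single bond and C4-C2 drops to a double bond. Reaction energies are differences between the separate, relaxed molecules of the two sides; all energies are electronic energies in the gas phase; one set of geometries, optimised at B3LYP-D3(BJ)/def2-SVP, serves both levels. The reaction energy of this step is -42.6 kcal/mol at B3LYP/def2-SVP, -47.1 kcal/mol at B3LYP-D3(BJ)/def2-SVP; the shift is -4.5 kcal/mol. Within the class, over 119 counted steps, the same change of level shifts the reaction energy by -4.3 kcal/mol in the median, by -6.0 kcal/mol to -3.9 kcal/mol in eight of ten; this step is among those counted and lies inside that span. For a further step of this class, the reaction energy at B3LYP-D3(BJ)/def2-SVP is estimated as the one at B3LYP/def2-SVP less 4.3 kcal/mol, usually to within 1.7 kcal/mol, as far as that span reaches from the median; that margin is on the change of level alone. Worked on this step, -42.6 kcal/mol less 4.3 kcal/mol makes -46.9 kcal/mol, against -47.1 kcal/mol at B3LYP-D3(BJ)/def2-SVP; the two values lie 0.2 kcal/mol apart, inside the margin; the rule aside, 4.5 kcal/mol separates the value at B3LYP/def2-SVP from the value at B3LYP-D3(BJ)/def2-SVP.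

How often such an estimate holds was counted on some computed cases of the class; for further cases it may hold less often.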